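Which bonds change in this step, and what barrier does the calculation give for it?

In `CO[B:1](OC)[C:8](C)(C)[C:4](C(F)(F)F)=[O:3]>>CO[B:1](OC)[O:3][C:4](C(F)(F)F)=[C:8](C)C`, B1 carries two methoxy groups and a bond to C8. C8 also carries two methyl groups and is joined to the carbonyl carbon C4, which bears the trifluoromethyl group and a double bond to O3. Neither C8 nor C4 bears hydrogen, and no atom carries a formal charge. As drawn, from left to right, this step is a 1,3-shift of boron from carbon to oxygen in an alpha-boryl ketone.

C8 and O3 are both bonded to C4, so the old and the new partner of boron stand one atom apart in the chain B1, C8, C4, O3. In the same step B1-C8 breaks and the new bond B1-O3 forms. C4-O3 drops to a single bond, and C8-C4 rises to a double bond. In the product B1 now bears three oxygen atoms, O3 bridges B1 and C4, and C8 is an alkene carbon with no bond to boron.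

On geometries from B3LYP-D3(BJ)/def2-SVP throughout: electronic energies in the gas phase, with barriers from the reactant at its lowest located minimum. This step's barrier reads 33.0 kcal/mol at B3LYP-D3(BJ)/def2-SVP and 32.1 kcal/mol at ωB97M-V/def2-TZVP, a move by -0.9 kcal/mol. The class's own record, 88 steps computed alike: a median move of -1.7 kcal/mol, eight of ten from -2.7 kcal/mol to -0.8 kcal/mol: this step lies inside that span. For a next step computed alike, put the ωB97M-V/def2-TZVP barrier at the B3LYP-D3(BJ)/def2-SVP barrier plus the class's median, allowance 1.0 kcal/mol: eight of ten or more of the counted steps lay inside. With nothing added this step's barriers at B3LYP-D3(BJ)/def2-SVP and at ωB97M-V/def2-TZVP lie 0.9 kcal/mol apart; with the median added the sum reads 31.3 kcal/mol and misses by 0.8 kcal/mol: within the allowance. This step is itself among the 88 steps counted.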